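Look at what is drawn before you think about any energy, and begin with the acetyl member: `C/[N+:3]([CH2-:6])=[CH:9]\[C:8](C)=O.C[C:7]#[C:1]c1ccoc1>>C[N:3]1[CH2:6][C:7](C)=[C:1](c2ccoc2)[C@H:9]1[C:8](C)=O`. You see an azomethine ylide. N3 bears a methyl group and the formal positive charge, C6 is a methylene end with the formal negative charge, and C9 bears the acetyl group through C8. The partner is an alkyne, with a methyl group on C7 and a furan ring on C1. Now the vinyl member: `C=C/[CH:9]=[N+:3](\C)[CH2-:6].C[C:7]#[C:1]c1ccoc1>>C=C[C@H:9]1[N:3](C)[CH2:6][C:7](C)=[C:1]1c1ccoc1`. The alkyne stays as it was, and C9 now bears a vinyl group. What has changed, and where does it sit? Only the group on C9, and C9 is an atom that gains a bond. Two bonds form, C9-C1 and C6-C7. The product as drawn has a five-membered ring.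

What would you expect from the structures alone? The forecaster reasoned that the ylide would donate electrons to the alkyne. The forecaster argued that the acetyl group would pull charge out of the ylide and make it a poorer donor. It also expected that conjugation with the carbonyl would have to be surrendered on the way up. The forecaster thought that a vinyl group would withdraw no charge and would cost less to decouple. The forecaster concluded that the vinyl member would have the lower barrier. The forecaster also guessed the width of the gap.

Unless something else is named, an energy here is an electronic energy at ωB97M-V/def2-TZVP on geometries from B3LYP-D3(BJ)/def2-SVP in the gas phase and a barrier is counted from the separated molecules. As for the two barriers, the blind forecast that the vinyl member would have the lower barrier holds: the barrier in electronic energy above the separated molecules at ωB97M-V/def2-TZVP//B3LYP-D3(BJ)/def2-SVP in the gas phase for the vinyl member, 2.1 kcal/mol, is lower than that for the acetyl member, 5.6 kcal/mol. The blind forecast of 2.5 kcal/mol for the gap by which the vinyl member would lie below the other, both barriers taken in electronic energy above the separated molecules at ωB97M-V/def2-TZVP//B3LYP-D3(BJ)/def2-SVP in the gas phase, came out 1.0 kcal/mol too small, which counts as a hit. Between the two members, the barrier in electronic energy above the separated molecules at ωB97M-V/def2-TZVP//B3LYP-D3(BJ)/def2-SVP in the gas phase of the vinyl member lies 3.5 kcal/mol below that of the acetyl member.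

Now look at each transition state. The charges are IAO charges and the bond orders are of Wiberg's kind, in the IAO basis, at B3LYP-D3(BJ)/def2-SVP. Which bond do you ask about? Take C9-C1, on the atom that carries the group. C9-C1 at the transition state of the vinyl member, 2.74 Å, is longer than that bond at the transition state of the acetyl member, 2.66 Å. And the other new bond, at the methylene end? C6-C7 at the transition state of the vinyl member, 2.32 Å, is longer than that bond at the transition state of the acetyl member, 2.21 Å. Inside each member, C6-C7 at the transition state of the acetyl member, 2.21 Å, is shorter than C9-C1, 2.66 Å, and C9-C1 at the transition state of the vinyl member, 2.74 Å, is longer than C6-C7, 2.32 Å. Where do these saddle points stand on the path? The transition state is early in both members. Where does each step end? The reaction energy in electronic energy between the separate, relaxed molecules of the two sides at ωB97M-V/def2-TZVP//B3LYP-D3(BJ)/def2-SVP in the gas phase for the acetyl member, -74.7 kcal/mol, is higher than that for the vinyl member, -82.0 kcal/mol.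

What about the charges on the reacting carbons? On the alkyne, the charge on C7 at the transition state of the acetyl member, -0.06 e, and that at the transition state of the vinyl member, -0.06 e, are about the same. At the carbon with the group, the charge on C9 at the transition state of the vinyl member, -0.11 e, is more positive than that at the transition state of the acetyl member, -0.18 e. At the methylene end, the charge on C6 at the transition state of the vinyl member, -0.27 e, is more negative than that at the transition state of the acetyl member, -0.21 e.

Does the charge on C6 at the transition state go along with the barrier here?

In this pair the lower barrier in electronic energy above the separated molecules at ωB97M-V/def2-TZVP//B3LYP-D3(BJ)/def2-SVP in the gas phase goes with the more negative charge on C6 at the transition state.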